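`[CH:2]#[N+:7][CH2-:3].CC[C:5](C(=O)OC)=[CH2:9]`

Two bonds have to be made, C2-C5 and C3-C9, and none has to be broken outright; C5-C9 drops to a single bond in the same step. One molecule, `[CH:2]#[N+:7][CH2-:3]`, is a chain of three heavy atoms that carries nothing but hydrogen. C2 at one end has one hydrogen and a triple bond to N7. N7 in the middle bears the formal positive charge. C3 at the other end is a methylene carbon with the formal negative charge, joined to N7 by a single bond. The other molecule, `CC[C:5](C(=O)OC)=[CH2:9]`, is an alkene with two very different ends. C9 is a bare methylene end with two hydrogens. C5 has no hydrogen at all: an ethyl group and a methyl ester group both sit directly on it, so every substituent of the alkene stands on one carbon. The product, `CC[C@@:5]1(C(=O)OC)[CH:2]=[N:7][CH2:3][CH2:9]1`, is a neutral molecule with one ring of five atoms, four carbons and one nitrogen. Read round the ring from C5, the atoms run C2, N7, C3, C9 and back to C5. C2 keeps its one hydrogen and, as drawn in the product, has a double bond to N7, so the ring is a cyclic imine. Both formal charges are gone. C3 and C9 are neighbouring ring methylene carbons with two hydrogens each. The ethyl group and the methyl ester group stay on C5, which now sits in the ring between C2 and C9. That makes C5 a carbon with four carbon neighbours and a stereocentre, drawn here as one of its two mirror forms.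
As drawn, this reaction is a 1,3-dipolar cycloaddition of a nitrile ylide to an alkene; a card of that class is counted over 36 such reactions that we have computed ourselves, each with a path that joins its two ends; all of them are computed here along the path that bonds the substituted carbon of the alkene to the nitrile carbon of the dipole, and pair a nitrile ylide with a 1,1-disubstituted alkene or a monosubstituted alkene. Energies are electronic energies at ωB97M-V/def2-TZVP//B3LYP-D3(BJ)/def2-SVP in the gas phase; a barrier counts from the separated molecules. The card's barriers have a median of 4.7 kcal/mol; eight of ten lie between 0.2 kcal/mol and 10.2 kcal/mol. The card's test on itself: each member is left out in turn and given the median of the others; the mean absolute error is 3.7 kcal/mol, and 22% of the estimates lie within two kcal/mol. The card's estimate for this reaction, made without it, comes to 4.9 kcal/mol. Computed for this reaction itself, the barrier is 3.4 kcal/mol. Against the card's middle eight tenths this barrier lies inside the span. The estimate came out 1.5 kcal/mol too high, a miss smaller than the card's mean error of 3.7 kcal/mol. At the saddle point, for C2-C5 eight of ten of the card's reactions have 2.39 Å to 2.56 Å, the card estimates 2.48 Å, and the calculation gives 2.51 Å; for C3-C9 eight of ten of the card's reactions have 2.36 Å to 2.51 Å, the card estimates 2.44 Å, and the calculation gives 2.37 Å. As judged by how far its bonds have changed, the saddle point is early.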